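Start with what sits on the reacting carbons. The diene `CO[C:8]1=[CH:7][CH:4]=[CH:5]C1` is a five-membered carbocycle whose two double bonds run C8-C7 and C4-C5. C8 carries a methoxy group, while C5 carries only hydrogen and is joined to the ring's methylene carbon. The alkene partner `O=C[C:3](F)=[CH2:1]` has a bare methylene end, C1, and a second carbon, C3, that bears both a fluorine and an aldehyde group.

To reach `CO[C@@:8]12C[C@@H:5]([CH:4]=[CH:7]1)[C@@:3](F)(C=O)[CH2:1]2`, two new bonds form, C8-C1 and C5-C3. So the methoxy-bearing carbon joins the methylene end, and the unsubstituted diene terminus joins the carbon with fluorine and the aldehyde group. C8-C7 drops to a single bond, C4-C5 drops to a single bond and C1-C3 drops to a single bond, while C7-C4 rises to a double bond. At the saddle point the reacting atoms form a ring of six atoms; the approach is endo and the aldehyde-bearing alkene is s-cis.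

What a bench chemist wants next is the height of the barrier, and how far that number depends on the level chosen for the energy. All structures, the saddle point and the minima on both sides, were optimised at B3LYP-D3(BJ)/def2-SVP; the other levels are single points on those structures. A word on bookkeeping: barriers are counted from the separated molecules; unless something else is named they are given in electronic energy, in the gas phase, at B3LYP-D3(BJ)/def2-SVP.

How high is the climb at the geometry's own level? The calculation finds a barrier in electronic energy above the separated molecules at B3LYP-D3(BJ)/def2-SVP in the gas phase that comes to 8.0 kcal/mol. What do the three other levels say for the same saddle point? One of them yields a barrier in electronic energy above the separated molecules at M06-2X/6-311+G(d,p)//B3LYP-D3(BJ)/def2-SVP in the gas phase that comes to 10.8 kcal/mol. Next comes a barrier in electronic energy above the separated molecules at ωB97M-V/def2-TZVP//B3LYP-D3(BJ)/def2-SVP in the gas phase that comes to 13.9 kcal/mol. The remaining one has a barrier in electronic energy above the separated molecules at ωB97X-D/def2-TZVP//B3LYP-D3(BJ)/def2-SVP in the gas phase that comes to 16.1 kcal/mol.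

And what is released once both bonds are made? The computed values begin with a -24.2 kcal/mol reaction energy in electronic energy between the separate, relaxed molecules of the two sides at B3LYP-D3(BJ)/def2-SVP in the gas phase. Then there is a -28.6 kcal/mol reaction energy in electronic energy between the separate, relaxed molecules of the two sides at M06-2X/6-311+G(d,p)//B3LYP-D3(BJ)/def2-SVP in the gas phase. Beside it stands a -28.9 kcal/mol reaction energy in electronic energy between the separate, relaxed molecules of the two sides at ωB97M-V/def2-TZVP//B3LYP-D3(BJ)/def2-SVP in the gas phase. The list closes with a -25.3 kcal/mol reaction energy in electronic energy between the separate, relaxed molecules of the two sides at ωB97X-D/def2-TZVP//B3LYP-D3(BJ)/def2-SVP in the gas phase.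

Now the shifts of the barrier against the geometry's own level, in the same order. In electronic energy in the gas phase, the change from B3LYP-D3(BJ)/def2-SVP to M06-2X/6-311+G(d,p)//B3LYP-D3(BJ)/def2-SVP raises the barrier, counted from the separated molecules, by 2.8 kcal/mol. In electronic energy in the gas phase, the change from B3LYP-D3(BJ)/def2-SVP to ωB97M-V/def2-TZVP//B3LYP-D3(BJ)/def2-SVP raises the barrier, counted from the separated molecules, by 5.8 kcal/mol. In electronic energy in the gas phase, the change from B3LYP-D3(BJ)/def2-SVP to ωB97X-D/def2-TZVP//B3LYP-D3(BJ)/def2-SVP raises the barrier, counted from the separated molecules, by 8.1 kcal/mol.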